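The reacting atoms of `COc1cccc(C2([S@@H+:8][SiH2-:5])CC2)c1>>COc1cccc(C2([S:8][SiH3:5])CC2)c1` are S8 and Si5. The step drawn here, read from left to right, is a shift of a hydrogen from sulfur to silicon in the Lewis adduct of a silylene with a single thiol molecule, the second half of the insertion into the S-H bond, computed in the gas phase.

What does S8 bear in the reactant? It holds three atoms, H8, Si5 and one carbon, and it is drawn with a formal positive charge. That carbon belongs to a three-membered carbon ring and also carries a benzene ring, whose methoxy group stands meta to the point of attachment.

And Si5? It bears two hydrogens besides S8 and is drawn with a formal negative charge. The reactant is a single molecule, with no second species on either side of the arrow.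

Which bonds change? The S8-H8 bond breaks and the new Si5-H8 bond forms in the same step.

What is new in the product? Si5 now bears three hydrogens, S8 bears Si5 and the ring carbon alone, and both formal charges are gone.

Counted from the reactant at its lowest located minimum: electronic energies, gas phase, geometries from B3LYP-D3(BJ)/def2-SVP throughout. 19.1 kcal/mol at M06-2X/def2-TZVP, 20.3 kcal/mol at ωB97M-V/def2-TZVP: this step's barrier moves by +1.2 kcal/mol between the two. Among the 141 steps of its class computed alike the median move is +1.0 kcal/mol; between +0.7 kcal/mol and +1.3 kcal/mol lie eight of ten: this step lies inside that span. The barrier at ωB97M-V/def2-TZVP of a next step computed alike is estimated by its barrier at M06-2X/def2-TZVP with the class's median added, give or take 0.3 kcal/mol: no fewer than eight of ten counted steps lay within the allowance. Taken as it is, this step's barrier at M06-2X/def2-TZVP misses the one at ωB97M-V/def2-TZVP by 1.2 kcal/mol; the class's median added gives a sum of 20.1 kcal/mol, 0.2 kcal/mol away: within the allowance. This step is one of the 141 steps counted.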